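Which bonds have to be made and broken, and between which atoms, in `C=[C:4]([NH2:8])[CH2:7][C:5]#N>>C=[C:4]=[CH2:7].N#[C:5][NH2:8]`? What changes in this step is this: a carbon-nitrogen bond forms, a carbon-carbon bond breaks, a carbon-nitrogen bond breaks and a carbon-carbon single bond becomes a double bond; the class of this step holds steps that start from one molecule, taken from two public data sets and computed anew, that share one pattern of such changes with it. Of a structure only the changing bonds, and which of them have an atom in common, decide on membership; 10 non-hydrogen atoms is the largest member's size.

Which atoms carry these labels? The starting molecule, `C=[C:4]([NH2:8])[CH2:7][C:5]#N`, is an open chain of four carbons with no ring and no formal charge. At one end stands a terminal methylene carbon, double-bonded to C4. C4 also bears the amino group, whose nitrogen is N8, and it is joined to C7. C7 bears two hydrogens and C5, the carbon of the cyano group, which is triple-bonded to its nitrogen.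

Which bond is new? N8-C5 forms, linking the amino nitrogen to the cyano carbon.

Which bonds are lost? C4-N8 breaks, which takes the amino group off C4. C7-C5 breaks, which takes the cyano carbon off C7. Between the two atoms left behind, C7-C4 rises to a double bond.

What do the reacting atoms make at the saddle point? They form a ring of four atoms, C4, N8, C5 and C7, whose four sides are the four changing bonds.

What comes apart at the end? Two molecules leave: allene, `C=[C:4]=[CH2:7]`, with two double bonds on C4, and cyanamide, `N#[C:5][NH2:8]`, with the amino group on C5.

Barriers from the minimum at the reactant end of the path, in electronic energy, in the gas phase, on geometries optimised at B3LYP-D3(BJ)/def2-SVP.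

+6.6 kcal/mol: by so much this step's barrier moves from B3LYP-D3(BJ)/def2-SVP, 92.0 kcal/mol, to ωB97M-V/def2-TZVP, 98.6 kcal/mol. For that change the class's median is +3.8 kcal/mol over 419 steps computed alike; eight of ten lie between +0.7 kcal/mol and +7.7 kcal/mol; this step lies inside that span. The class's median move, +3.8 kcal/mol, is smaller than the allowance, so it is the allowance that counts; for a next step of this class computed alike, add the class's median to its barrier at B3LYP-D3(BJ)/def2-SVP and allow 3.9 kcal/mol either way for the barrier at ωB97M-V/def2-TZVP: in the class itself that held for eight of ten or more of the steps. If nothing is added, this step's barrier at B3LYP-D3(BJ)/def2-SVP is 6.6 kcal/mol off the one at ωB97M-V/def2-TZVP; once the median is added the distance is 2.8 kcal/mol (the sum: 95.8 kcal/mol): within the allowance. The 419 steps counted include this step.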